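`O=c1o[cH:5][cH:9][cH:6][cH:3]1.Cc1ccc([CH:8]=[CH2:7])cc1>>Cc1ccc([C@H:8]2[C@@H:3]3C(=O)O[C@@H:5]([CH:9]=[CH:6]3)[CH2:7]2)cc1`

`O=c1o[cH:5][cH:9][cH:6][cH:3]1.FC(F)(F)[CH:8]=[CH2:7]>>O=C1O[C@@H:5]2[CH:9]=[CH:6][C@H:3]1[C@@H:8](C(F)(F)F)[CH2:7]2`

The pair shown is made of two reactions of a single class: from left to right as drawn, a Diels-Alder reaction of a 2-pyrone with an alkene each time.

The 4-methylphenyl member and the trifluoromethyl member start from the same pyrone, a ring with the ring oxygen beside the carbonyl carbon. Its other four ring atoms run C3, C6, C9, C5, with C3 bonded to the carbonyl carbon and C5 bonded to the ring oxygen. In each member, the left-hand side holds this ring and a separate alkene, whose doubly bonded carbons are C8 and C7, with C7 a methylene end. The right-hand side holds one molecule.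

That molecule has two bonds the left-hand side lacks: C3-C8 and C5-C7. No bond is lost outright. C3-C6, C9-C5 and C8-C7 each drop to a single bond, and C6-C9 rises to a double bond. C3 and C5 are now bridgeheads, linked by three bridges of two atoms each: the carbonyl carbon with the ring oxygen, C6 with C9, and C8 with C7.

The one group that changes stands on C8, an atom whose bonds change: a 4-methylphenyl group in the 4-methylphenyl member, a trifluoromethyl group in the trifluoromethyl member. On the left-hand side, C8 carries this group and a hydrogen and is double-bonded to C7. On the right-hand side, C8 is also bonded to C3, so the group sits next to both C3 and C7.

The reaction energies compared come from the single level B3LYP-D3(BJ)/def2-SVP, for the gas phase; neither kind of energy has structures of its own: structures and harmonic frequencies are those of B3LYP-D3(BJ)/def2-SVP; right-hand side less left-hand side, taken between the separate, relaxed molecules of the two sides: that is either member's reaction energy; lower means further towards the negative; at 1.0 kcal/mol or less apart, two reaction energies are too close to call; the conditions behind a free energy are an ideal gas at 1 atm for each molecule, and 298.15 K; two molecules end as one in both reactions: translation and rotation are given up for vibration, a loss of entropy that the free energy counts and the electronic energy does not.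

In electronic energy, -23.3 kcal/mol is computed as the reaction energy of the 4-methylphenyl member, -29.2 kcal/mol as that of the trifluoromethyl member; the trifluoromethyl member's reaction energy is the lower of the two, by 5.9 kcal/mol.

The reaction energies in free energy are -4.6 kcal/mol (the 4-methylphenyl member) and -10.4 kcal/mol (the trifluoromethyl member); the two differ by 5.8 kcal/mol, with the trifluoromethyl member the lower.

The difference, the trifluoromethyl member's reaction energy less the 4-methylphenyl member's, is what a formal exchange would cost or give: the trifluoromethyl member's reaction forwards together with the 4-methylphenyl member's backwards.

The step from electronic energy to free energy changes the reaction energy of the 4-methylphenyl member by +18.7 kcal/mol and that of the trifluoromethyl member by +18.8 kcal/mol; with its sign, the difference is -5.9 kcal/mol before and -5.8 kcal/mol after the change, 0.1 kcal/mol apart.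

Within the class (178 counted pairs from 125 reactions), signs aside, the median is 18.7 kcal/mol for a reaction energy's shift and 0.3 kcal/mol for a difference's change, and 0.7 kcal/mol bounds the change in eight pairs out of ten; of 124 pairs with a lower member in electronic energy, that member is still the lower in free energy in 109, the other one in none, and the call is too close in 15; that count includes this pair.

For a pair of the class that was not counted, no correction is applied: the difference in electronic energy is taken over in free energy, and eight times out of ten that misses by 0.7 kcal/mol or less; the ranking is kept in 109 of 124 ranked pairs; single reaction energies are shifted at least twice as much, 18.7 kcal/mol against 0.3 kcal/mol in the median; the 0.7 kcal/mol reflects how the differences scatter, not how accurate the harmonic treatment is.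

In this pair the difference changes by 0.1 kcal/mol, within the rule's 0.7 kcal/mol; in electronic energy as in free energy, the lower reaction energy belongs to the trifluoromethyl member.

How often such an estimate holds was counted on some computed cases of the class; for further cases it may hold less often.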